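Groups first. The azide `N#CC[N:8]=[N+:9]=[N-:1]` has a cyanomethyl group on N8, one end of its three-nitrogen chain; N9 in the middle carries the formal plus charge and the other end, N1, carries the formal minus charge and has no further substituent. The alkene `C[C:6](C=O)=[CH2:3]` has two different ends: C3 is a bare methylene end, while C6 carries a methyl group and an aldehyde group. The whole step, labelled: `N#CC[N:8]=[N+:9]=[N-:1].C[C:6](C=O)=[CH2:3]>>C[C@:6]1(C=O)[N:1]=[N:9][N:8](CC#N)[CH2:3]1`. The step drawn here, read from left to right, is a 1,3-dipolar cycloaddition of an azide to an alkene.

The product `C[C@:6]1(C=O)[N:1]=[N:9][N:8](CC#N)[CH2:3]1` is one molecule, built on a five-membered ring of three nitrogens and two carbons. Two bonds form, N8-C3 and N1-C6, and none breaks outright. N8-N9 drops to a single bond, and C3-C6 drops to a single bond. N1 and N9 share the one double bond of the ring, and the product is drawn with no formal charges. N8 has three single bonds in the product: to N9, to C3 and to the cyanomethyl group. C3 is a ring methylene between N8 and C6. C6 has four different neighbours, namely the methyl group, the aldehyde group, N1 and C3, and it is drawn as a stereocentre with one configuration.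

Electronic energies in the gas phase are used throughout; the geometries come from B3LYP-D3(BJ)/def2-SVP and stay the same at both levels; reaction energies are differences between the separate, relaxed molecules of the two sides. This step's reaction energy is -26.4 kcal/mol at M06-2X/def2-TZVP and -29.8 kcal/mol at ωB97M-V/def2-TZVP: a shift of -3.4 kcal/mol. Over 636 counted steps of this class, the same change of level shifts the reaction energy by -3.4 kcal/mol in the median, by -4.0 kcal/mol to -2.8 kcal/mol in eight of ten; among those counted, this step lies inside that span. With a further step of this class in hand, take 3.4 kcal/mol off its reaction energy at M06-2X/def2-TZVP to estimate the one at ωB97M-V/def2-TZVP; the margin is 0.6 kcal/mol, as far as that span reaches from the median; it is the shift's spread that the margin measures: how near either level comes to the true value is another matter. On this step -26.4 kcal/mol less 3.4 kcal/mol gives -29.8 kcal/mol, which is the value computed at ωB97M-V/def2-TZVP to the tenth.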